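In `O=[c:5]1[o:1][c:3](-c2ccc(Oc3ccccc3)s2)[n:7][s:4]1>>O=[C:5]=[O:1].c1ccc(Oc2ccc([C:3]#[N+:7][S-:4])s2)cc1`, the reacting atoms belong to a five-membered ring, and two groups stand on its carbons: C3 bears a thiophene ring, joined through a thiophene carbon next to the thiophene sulfur, and C5 bears a carbonyl oxygen outside the ring. The thiophene carries a phenoxy group on its other carbon next to that sulfur.

The step drawn here, read from left to right, is a loss of carbon dioxide from a 1,3,4-oxathiazol-2-one to a nitrile sulfide.

Which atoms make up the ring of the reactant, `O=[c:5]1[o:1][c:3](-c2ccc(Oc3ccccc3)s2)[n:7][s:4]1`? Going round from C5, they are O1, C3, N7 and S4, and S4 is bonded back to C5.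

What stands on the product side? There are two molecules. The first, `O=[C:5]=[O:1]`, is carbon dioxide, built from C5, O1 and the carbonyl oxygen. The second, `[S-:4][N+:7]#[C:3]c1ccc(Oc2ccccc2)s1`, is the nitrile sulfide: an open chain of C3, N7 and S4, with the thiophene ring on C3, a formal positive charge on N7 and a formal negative charge on S4 at the end of the chain.

Which bonds are gone, and which are new? Two bonds break: C3-O1 and S4-C5. No new bond joins two atoms that were apart in the reactant. Between atoms already bonded, C5-O1 rises to a double bond and C3-N7 rises to a triple bond.

By reaction energy is meant the difference between the separate, relaxed molecules of the two sides; all energies are electronic energies in the gas phase; one set of geometries, optimised at B3LYP-D3(BJ)/def2-SVP, serves both levels.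

For this step the calculation gives a reaction energy of 8.8 kcal/mol at B3LYP/def2-SVP and of 13.6 kcal/mol at B3LYP-D3(BJ)/def2-SVP; the shift is +4.8 kcal/mol.

Over 261 counted steps of this class, the same change of level shifts the reaction energy by +4.8 kcal/mol in the median, by +4.5 kcal/mol to +5.3 kcal/mol in eight of ten; among those counted, this step lies inside that span.

As to a further step of the class, the reaction energy at B3LYP-D3(BJ)/def2-SVP is estimated as the one at B3LYP/def2-SVP plus 4.8 kcal/mol, usually to within 0.5 kcal/mol, that span's farthest reach from its median; such a margin covers the move from one level to the other and says nothing of the error left at the second.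

Worked on this step, 8.8 kcal/mol plus 4.8 kcal/mol makes 13.6 kcal/mol: the value at B3LYP-D3(BJ)/def2-SVP, to the tenth.

How often such an estimate holds was counted on some computed cases of the class; for further cases it may hold less often.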